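The bonds to be made and broken are read from `c1ccc([C@@H:5]2[C:3](c3ncco3)=[CH:8][CH2:9][N:7]=[N:4]2)cc1>>c1ccc(/[CH:5]=[C:3](/c2ncco2)[CH:8]=[CH2:9])cc1.[N:4]#[N:7]`: C5-N4 and C9-N7 break, and no pair of atoms unbonded on the left is joined on the right. As drawn, from left to right, this step is a retro-Diels-Alder loss of dinitrogen from a 3,6-dihydropyridazine to a diene. The reactant `[CH:8]1=[C:3](c2ncco2)[C@@H:5](c2ccccc2)[N:4]=[N:7][CH2:9]1` is a six-membered ring of four carbon atoms and two adjacent nitrogen atoms. N4 and N7 share a double bond in the ring, and each has one carbon neighbour: C5 on N4, C9 on N7. C5 is a stereocentre bearing a hydrogen atom and a phenyl ring, and it is bonded to C3. C3 carries an oxazole ring, attached through the carbon between that ring's nitrogen and oxygen, and shares the carbon-carbon double bond of the six-membered ring with C8. C8 bears one hydrogen atom and C9 bears two. The diene `[CH2:9]=[CH:8]/[C:3](=[CH:5]\c1ccccc1)c1ncco1` is an open chain of four carbon atoms in the sequence C5, C3, C8, C9, in which C5-C3 rises to a double bond, C3-C8 drops to a single bond and C8-C9 rises to a double bond. C9 is now a methylene end, and C5 is no longer a stereocentre. The C5-C3 double bond is drawn with the phenyl ring on the side of C8 and across from the oxazole ring. Dinitrogen `[N:4]#[N:7]` consists of N4 and N7 alone, and N7-N4 rises to a triple bond. Each reaction energy is taken between the separate, relaxed molecules of the two sides; the geometries come from B3LYP-D3(BJ)/def2-SVP and stay the same at both levels; all energies are electronic energies in the gas phase. At B3LYP/def2-SVP this step's reaction energy is -36.5 kcal/mol; at B3LYP-D3(BJ)/def2-SVP it is -31.1 kcal/mol, a shift of +5.4 kcal/mol. Among the 345 steps counted for this class, the median shift is +3.9 kcal/mol and eight of ten fall between +3.3 kcal/mol and +5.6 kcal/mol; among those counted, this step lies inside that span. Given a further step of the class, the class's rule gives that step's reaction energy at B3LYP-D3(BJ)/def2-SVP as the one at B3LYP/def2-SVP plus 3.9 kcal/mol, with a margin of 1.7 kcal/mol, that span's farthest reach from its median; such a margin covers the move from one level to the other and says nothing of the error left at the second. For this step the rule yields -36.5 kcal/mol plus 3.9 kcal/mol, that is -32.6 kcal/mol; the value computed at B3LYP-D3(BJ)/def2-SVP is -31.1 kcal/mol; the difference, 1.5 kcal/mol, is inside the margin.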